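Notes to self on this one, for when I come back to it.

Start from the drawing: `CC[C:9](=[O:2])[C@:6](O)([O-:8])[C:4](F)(F)F>>CC[C@@:9]([O-:2])([C:6](O)=[O:8])[C:4](F)(F)F`. On the left, C9 is a ketone carbon: double-bonded to O2, carrying the ethyl group, and joined to C6. C6 carries four groups: the hydroxyl group, the negatively charged O8, the trifluoromethyl group through its carbon C4, and C9 itself. The three fluorines sit on C4 on both sides of the arrow, the ethyl group stays on C9, and the hydroxyl group stays on C6. As drawn, from left to right, this step is a 1,2-shift of a carbon group in the hydroxide adduct of an aliphatic 1,2-diketone, the migration step of the benzilic acid rearrangement.

Now the bookkeeping, read straight off the two sides. C4-C9 forms and C6-C4 breaks: the trifluoromethyl group moves from C6 onto the neighbouring C9. C6 goes from four neighbours to three, C9 from three to four. The negative charge is drawn on O8 on the left and on O2 on the right, where C6 has become a carboxylic acid carbon. The drawn stereocentre sits at C6 on the left and at C9 on the right. Bond orders are Wiberg bond orders in the IAO basis. O8-C6 rises to a double bond. C9-O2 drops to a single bond.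

Energies next. Unless something else is named, an energy here is an electronic energy at B3LYP-D3(BJ)/ma-def2-SVP (with p functions on hydrogen) in a conductor-like polarizable continuum model of water, and a barrier is counted from the minimum at the reactant end of the path; the geometries were optimised in that medium too.

For the climb, watch C6-C4 and C4-C9: at 25% of the stretch of the path in which the bonds change the electronic energy at B3LYP-D3(BJ)/ma-def2-SVP (with p functions on hydrogen) in a conductor-like polarizable continuum model of water is 14.4 kcal/mol above the minimum at the reactant end of the path, with C4-C9 at 2.50 Å (bond order 0.08), C6-C4 at 2.07 Å (0.42).

Where does the transition state lie? The transition state lies at 36% of the stretch of the path in which the bonds change.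

What height does the barrier reach? The step has to clear a 15.3 kcal/mol barrier in electronic energy above the minimum at the reactant end of the path at B3LYP-D3(BJ)/ma-def2-SVP (with p functions on hydrogen) in a conductor-like polarizable continuum model of water. Beside it stands a 19.4 kcal/mol barrier in electronic energy above the minimum at the reactant end of the path at ωB97M-V/def2-TZVP//B3LYP-D3(BJ)/ma-def2-SVP (with p functions on hydrogen) in a conductor-like polarizable continuum model of water. Along the path the bonds change in one stage.

How much of the bond change is done at the transition state? The two forming and breaking bonds have made 42% of their change in bond order at the transition state, on average: by that measure (under 40% early, over 60% late) it is central; where it lies on the way, in per cent of the stretch, is another measure.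

Back to C4-C9 and C6-C4 on the other side of the transition state: at 98% of the stretch of the path in which the bonds change the electronic energy at B3LYP-D3(BJ)/ma-def2-SVP (with p functions on hydrogen) in a conductor-like polarizable continuum model of water is 0.7 kcal/mol below the minimum at the reactant end of the path, with C4-C9 at 1.70 Å (bond order 0.78), C6-C4 at 2.47 Å (0.02). At 98% of that stretch the path is not yet at its end: the energy there lies 7.4 kcal/mol above the minimum at the product end of the path. The step has a -8.1 kcal/mol reaction energy in electronic energy between the minima at the two ends of the path at B3LYP-D3(BJ)/ma-def2-SVP (with p functions on hydrogen) in a conductor-like polarizable continuum model of water.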